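`CC(C)O/[CH:7]=[CH:6]\[CH2:9][O:1][C:8]#[N:5]>>CC(C)O[C@@H:7]([CH:6]=[CH2:9])[N:5]=[C:8]=[O:1]`

`Fc1cc(F)cc(/[CH:7]=[CH:6]\[CH2:9][O:1][C:8]#[N:5])c1>>Fc1cc(F)cc([C@@H:7]([N:5]=[C:8]=[O:1])[CH:6]=[CH2:9])c1`

Each of the two reactions drawn here, read from left to right, is a [3,3]-sigmatropic rearrangement of an allylic cyanate or thiocyanate to an isocyanate or isothiocyanate.

One change separates the two structures: the group on C7. The isopropoxy member has an isopropoxy group there, tied to C7 through its ether oxygen; the 3,5-difluorophenyl member has a phenyl ring there, tied through a ring carbon, with a fluorine on each of the two meta positions. The rest of the skeleton is shared. Each reactant is an allylic cyanate: C7 is double-bonded to C6, C6 carries the methylene carbon C9, C9 holds O1, O1 holds the cyano carbon C8, and C8 is triple-bonded to N5.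

Now the bonds, once for both members. N5-C7 forms and O1-C9 breaks, and the reacting atoms form a ring of six atoms at the transition state. C6-C7 drops to a single bond. C9-C6 rises to a double bond. C8-O1 rises to a double bond. N5-C8 drops to a double bond. The changed group stands directly on C7, an atom that takes a new bond, and it stays attached there.

Each product is an isocyanate: C7 now bears the changed group, N5 of the isocyanate unit, one hydrogen and a vinyl group built from C6 and C9, while O1 stays on C8 as its terminal oxygen.

All barriers here come from one level, B3LYP-D3(BJ)/def2-SVP, in the gas phase; both members' barriers are counted from the reactant at its lowest located minimum; each structure is optimised at B3LYP-D3(BJ)/def2-SVP, and the harmonic frequencies are computed on it at the same level; gaps of 1.0 kcal/mol or less are left uncalled; a free energy here means 298.15 K and an ideal gas at 1 atm for every molecule.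

The barriers in electronic energy are 9.3 kcal/mol for the isopropoxy member and 15.0 kcal/mol for the 3,5-difluorophenyl member, a gap of 5.7 kcal/mol with the isopropoxy member as the lower.

In free energy one finds a barrier of 8.7 kcal/mol for the isopropoxy member and of 14.4 kcal/mol for the 3,5-difluorophenyl member, a gap of 5.7 kcal/mol with the isopropoxy member as the lower.

The isopropoxy member's barrier moves by -0.6 kcal/mol from electronic energy to free energy, the 3,5-difluorophenyl member's by -0.6 kcal/mol: taken as the 3,5-difluorophenyl member's barrier less the isopropoxy member's, the gap is +5.7 kcal/mol before the change and after, no move to the tenth.

Across 206 counted pairs of 148 reactions in this class, a gap moves by 0.4 kcal/mol in the median where a barrier moves by 0.6 kcal/mol (sizes alone), and by 1.1 kcal/mol or less in eight pairs of ten; of the 141 pairs whose gap is called in electronic energy, the order is kept in free energy by 125, turned round by none and too close to call for 16; this pair is among those counted.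

Should a further pair of this class come up, the gap in electronic energy stands for the gap in free energy, give or take 1.1 kcal/mol in eight cases of ten; the barriers themselves move somewhat further: 0.6 kcal/mol in the median against 0.4 kcal/mol, less than twice as far; these numbers are on the change of the kind of energy alone, not on how true the harmonic treatment is.

With 0.0 kcal/mol, the move of this pair's gap lies within the 1.1 kcal/mol that eight of ten keep; and the order stands: the lower barrier is the isopropoxy member's in electronic energy and in free energy.

How often such an estimate holds was counted on some computed cases of the class; for further cases it may hold less often.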